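`[CH2:7]=[NH+:2][CH2-:4].CO[C:1](C)=[CH2:9]`

As drawn, a methoxy group and a methyl group sit on C1 of the alkene, and N2 of the ylide stands between two methylene carbons: `[CH2:7]=[NH+:2][CH2-:4].CO[C:1](C)=[CH2:9]>>CO[C@@:1]1(C)[CH2:4][NH:2][CH2:7][CH2:9]1`. The step drawn here, read from left to right, is a 1,3-dipolar cycloaddition of an azomethine ylide to an alkene. In the ylide `[CH2:7]=[NH+:2][CH2-:4]`, N2 carries one hydrogen and the formal positive charge, C7 is double-bonded to N2, and C4 bears the formal negative charge. In the alkene `[CH2:9]=[C:1](C)OC`, C9 is the methylene end of the double bond to C1. Two bonds form: C7-C9 and C4-C1. C7-N2 drops to a single bond, and C9-C1 drops to a single bond. The product `CO[C@:1]1(C)[CH2:9][CH2:7][NH:2][CH2:4]1` is a neutral ring of five atoms, made up of C1, C4, N2, C7 and C9, and C1 is a stereocentre as drawn. Nothing was optimised in a solvent model: the gas-phase geometries are kept, and the energy in such a model is computed on them as they are; the barriers told here are electronic energies, all at B3LYP-D3(BJ)/def2-SVP; barriers are heights above the separated molecules. This step's barrier is 5.0 kcal/mol in the gas phase and 6.6 kcal/mol in a conductor-like polarizable continuum model of acetonitrile, and the shift is +1.6 kcal/mol. Among the steps counted for the class, 112 in all, this change of medium moves the barrier by +2.4 kcal/mol in the median; +1.7 kcal/mol to +3.5 kcal/mol covers eight of ten steps; this step, itself counted, lies below that span. If a further step of this class is in question, the class's rule gives that step's barrier in the conductor-like model of acetonitrile as the one in the gas phase plus 2.4 kcal/mol; the margin that goes with the estimate is 1.1 kcal/mol (so far does the span reach from its median); the margin is as wide as the shift scatters in the class and says nothing of a model's accuracy. On the present step 5.0 kcal/mol plus 2.4 kcal/mol comes out at 7.4 kcal/mol; computed in the conductor-like model of acetonitrile, the barrier is 6.6 kcal/mol; the gap, 0.8 kcal/mol, lies inside the margin; without the 2.4 kcal/mol of the rule the gap is 1.6 kcal/mol; the margin goes by the span's longer side, so a step past the end that lies nearer the median may still be inside it.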